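`O=c1o[cH:3][cH:7][cH:4][cH:1]1.CS(=O)(=O)/[CH:6]=[CH:5]/C>>CS(=O)(=O)[C@H:6]1[C@@H:1]2C(=O)O[C@@H:3]([CH:7]=[CH:4]2)[C@@H:5]1C`

`O=c1o[cH:3][cH:7][cH:4][cH:1]1.CC(C)/[CH:6]=[CH:5]/C>>CC(C)[C@@H:6]1[C@H:1]2C(=O)O[C@H:3]([CH:7]=[CH:4]2)[C@H:5]1C`

One class holds both reactions shown: taken from left to right as drawn, either one is a Diels-Alder reaction of a 2-pyrone with an alkene.

The single change between the two reactions is the group on C6: the methylsulfonyl member carries a methylsulfonyl group there, bound through sulfur, and the isopropyl member an isopropyl group, bound through its central carbon. On the left-hand side of each reaction stand two molecules: the pyrone, with its ring oxygen and carbonyl carbon linking C3 and C1, and an open-chain alkene whose double bond joins C6 to C5, with a methyl group on C5. The right-hand side of each reaction is one molecule, a bicyclic lactone. Two bonds are new there in both members: C1-C6 and C3-C5. No bond of the left-hand side is gone outright. C6-C5, C1-C4 and C7-C3 each drop to a single bond, and C4-C7 rises to a double bond. The new carbocycle runs through C1, C6, C5, C3, C7 and C4, and the ester unit bridges C1 and C3. The changed group stands directly on an atom whose bonds change: on the left-hand side on the alkene carbon C6, on the right-hand side on the ring carbon C6, bonded to C1 and C5.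

In the solvent model no structure is relaxed again: reactants and products stand as optimised in the gas phase; a reaction energy is, for both members, the difference between the separate, relaxed molecules of the two sides, left-hand side subtracted from right-hand side; the four reaction energies are electronic energies, computed at B3LYP-D3(BJ)/def2-SVP; lower means more negative or less positive, and a lower member is named only where the two differ by more than 1.0 kcal/mol.

In the gas phase the methylsulfonyl member shows a reaction energy of -29.1 kcal/mol, the isopropyl member one of -25.2 kcal/mol; the two differ by 3.9 kcal/mol, with the methylsulfonyl member the lower.

The methylsulfonyl member's reaction energy in a conductor-like polarizable continuum model of acetonitrile amounts to -27.4 kcal/mol, the isopropyl member's to -24.8 kcal/mol; the difference comes to 2.6 kcal/mol, and the lower value belongs to the methylsulfonyl member.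

Subtracting the methylsulfonyl member's reaction energy from the isopropyl member's gives the energy of a formal exchange: the isopropyl member's reaction forwards, the methylsulfonyl member's backwards.

Putting the conductor-like model of acetonitrile in place of the gas phase shifts the methylsulfonyl member's reaction energy by +1.7 kcal/mol and the isopropyl member's by +0.4 kcal/mol; the difference reads +3.9 kcal/mol in the gas phase and +2.6 kcal/mol in the conductor-like model of acetonitrile and so changes by 1.3 kcal/mol.

Within the class (178 counted pairs from 125 reactions), the median shift of a reaction energy is 1.0 kcal/mol in size, the median change of a difference 0.4 kcal/mol; eight in ten differences change by 0.8 kcal/mol or less; of 124 pairs with a lower member in the gas phase, that member is still the lower in the conductor-like model of acetonitrile in 115, the other one in none, and the call is too close in 9; this pair is part of that count.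

If the pair is a new one of this class, no correction is applied: the difference in the gas phase is taken over in the conductor-like model of acetonitrile, and eight times out of ten that misses by 0.8 kcal/mol or less; the lower member stays the lower in 115 of 124 pairs that can be ranked; the 0.4 kcal/mol of a difference compares with 1.0 kcal/mol for a reaction energy on its own: at least double; whether the continuum model is right in itself, these counts do not say.

Held against that rule, this pair's difference changes by 1.3 kcal/mol, outside the rule's 0.8 kcal/mol; and the methylsulfonyl member keeps the lower reaction energy from the gas phase to the conductor-like model of acetonitrile.

How often such an estimate holds was counted on some computed cases of the class; for further cases it may hold less often.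

With the geometries unchanged, a better level, ωB97M-V/def2-TZVP, gives gas-phase reaction energies of -30.8 kcal/mol for the methylsulfonyl member and -30.5 kcal/mol for the isopropyl member. By those values the two reaction energies are too close to rank. In acetonitrile, by the same solvent shifts as above, they become -29.1 kcal/mol for the methylsulfonyl member and -30.1 kcal/mol for the isopropyl member, so there the two reaction energies are too close to rank.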